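Look with me at what sits on the reacting atoms in this reaction: `CC(C)(C1CC1)[C:7]#[CH:2].C[B:9](C)[Cl:5]>>CC(C)(C1CC1)/[C:7](=[CH:2]/[B:9](C)C)[Cl:5]`. On the left you have two partners, the alkyne `[CH:2]#[C:7]C(C)(C)C1CC1` and the boron compound `C[B:9](C)[Cl:5]`. Take the alkyne. C2 is its terminal carbon, and it carries one hydrogen. C7 is the inner alkyne carbon, and next to it stands a quaternary carbon that holds two methyl groups and a cyclopropyl ring. C2 and C7 are joined by the triple bond of the alkyne. Now take the boron partner. B9 has three bonds, two to methyl groups and one to the chlorine Cl5. On the left, Cl5 is bonded to B9 and has no bond to either alkyne carbon. Then compare the right side. B9 with its two methyl groups stands on C2, Cl5 stands on C7, and C2 keeps its hydrogen. The quaternary carbon and its cyclopropyl ring are drawn unchanged. You can read all of this off the drawing, with no calculation.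

From this you can list the changes yourself. C2-B9 forms, C7-Cl5 forms, and B9-Cl5 breaks: two bonds made and one lost. C2-C7 is drawn triple on the left and double on the right. Keep your eye on the four atoms C2, C7, B9 and Cl5. The step drawn here, read from left to right, is a haloboration of an alkyne, boron and the halogen adding to one side over four centres.

You need two conventions for the walk along the path. Unless something else is named, an energy here is an electronic energy at B3LYP-D3(BJ)/def2-SVP in the gas phase and a barrier is counted from the complex of the two partners. Charges are IAO charges and bond orders are Wiberg bond orders in the IAO basis.

Put your eye on the distance from B9 to C2 and on the distance from Cl5 to C7. At 2% of the stretch of the path in which the bonds change, the electronic energy at B3LYP-D3(BJ)/def2-SVP in the gas phase is 5.7 kcal/mol above the complex of the two partners, with C2-B9 at 2.43 Å (bond order 0.11), C7-Cl5 at 3.12 Å (0.00), B9-Cl5 at 1.82 Å (1.08).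

Where does the transition state lie? The transition state comes at 38% of the stretch of the path in which the bonds change. And how high is it? The calculation puts the climb at a barrier of 14.0 kcal/mol in electronic energy above the complex of the two partners at B3LYP-D3(BJ)/def2-SVP in the gas phase. Beside it stands a barrier of 16.6 kcal/mol in electronic energy above the complex of the two partners at ωB97M-V/def2-TZVP//B3LYP-D3(BJ)/def2-SVP in the gas phase. How far have the three changing bonds come at the transition state? Early or late is judged here by the bond orders: on average the three forming and breaking bonds have come 41% of their way at the transition state (early under 40%, late over 60%), which makes it central; the place on the way, in per cent of the stretch, is a second measure.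

Do the bonds change together or one after the other? Along the path C2-B9 changes before C7-Cl5, and along the path C2-B9 changes before B9-Cl5. At which point of the stretch is each bond half changed? C2-B9 is half changed at 27% of the stretch of the path in which the bonds change, C7-Cl5 is half changed at 50% of that stretch, and B9-Cl5 is half changed at 47% of that stretch. The path runs in one stage.

Now turn to Cl5, with its bonds to B9 and C7. At 75% of the stretch of the path in which the bonds change, the electronic energy at B3LYP-D3(BJ)/def2-SVP in the gas phase is 4.6 kcal/mol below the complex of the two partners, with C2-B9 at 1.59 Å (bond order 0.95), C7-Cl5 at 1.83 Å (0.91), B9-Cl5 at 2.52 Å (0.19).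

From the point at 75% of that stretch the energy has 4.9 kcal/mol yet to fall to the minimum at the product end of the path. The calculation gives the step a -9.5 kcal/mol reaction energy in electronic energy between the minima at the two ends of the path at B3LYP-D3(BJ)/def2-SVP in the gas phase.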